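`O=[N+]([O-])c1ccc([C:7]#[N+:1][CH2-:3])cc1.c1cc([C:8]#[CH:4])co1`

Start with the bonds: must C7-C8 be made, must C3-C4 be made, and must anything be broken? Read the answer off the reaction as drawn: `O=[N+]([O-])c1ccc([C:7]#[N+:1][CH2-:3])cc1.c1cc([C:8]#[CH:4])co1>>O=[N+]([O-])c1ccc([C:7]2=[N:1][CH2:3][CH:4]=[C:8]2c2ccoc2)cc1`. The step drawn here, read from left to right, is a 1,3-dipolar cycloaddition of a nitrile ylide to an alkyne.

What do you have on the left? One molecule, `[CH2-:3][N+:1]#[C:7]c1ccc([N+](=O)[O-])cc1`, is the nitrile ylide. Its reacting chain runs from C7 through N1 to C3. C7 is triple-bonded to N1, N1 carries a formal positive charge, and C3 carries a formal negative charge. C3 is a methylene end with two hydrogens. C7 bears a phenyl ring, and that ring has a nitro group para to C7. The other molecule, `[CH:4]#[C:8]c1ccoc1`, is the alkyne. C4 carries one hydrogen, and C8 carries a furan ring, joined through a ring carbon one atom removed from the ring oxygen.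

What do you have on the right? One molecule, `O=[N+]([O-])c1ccc([C:7]2=[N:1][CH2:3][CH:4]=[C:8]2c2ccoc2)cc1`, with no formal charge on N1 or C3. It holds a new five-membered ring. Which atoms make up that ring? Going round, you meet C7, N1, C3, C4 and C8.

Which bonds are new? C7-C8 is a new bond, joining the carbon with the phenyl ring to the carbon with the furan ring. C3-C4 is a new bond, joining the methylene carbon to the carbon with the single hydrogen. And what is gone? Two bonds form and none breaks, but both triple bonds are gone: C8-C4 is a double bond on the right, and C7 and N1 are double-bonded there.

Only the level of the energy changes: the geometries are those of B3LYP-D3(BJ)/def2-SVP; a reaction energy is the difference between the separate, relaxed molecules of the two sides; all energies are electronic energies in the gas phase. The reaction energy of this step is -91.8 kcal/mol at B3LYP-D3(BJ)/def2-SVP, -86.2 kcal/mol at B3LYP-D3(BJ)/def2-TZVP, a shift of +5.6 kcal/mol. In this class, with 296 steps counted, the same change of level shifts the reaction energy by +5.6 kcal/mol in the median, by +5.1 kcal/mol to +6.4 kcal/mol in eight of ten; this step is among those counted and lies inside that span. For a further step of this class, add 5.6 kcal/mol to the value at B3LYP-D3(BJ)/def2-SVP, and the result estimates its reaction energy at B3LYP-D3(BJ)/def2-TZVP, with a margin of 0.8 kcal/mol (how far the span above reaches from its median); what the margin covers is the shift's spread among the counted steps, not the error of either level. Worked on this step, -91.8 kcal/mol plus 5.6 kcal/mol makes -86.2 kcal/mol: the value at B3LYP-D3(BJ)/def2-TZVP, to the tenth. On the same geometries the more reliable ωB97M-V/def2-TZVP gives this step a reaction energy of -96.7 kcal/mol.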